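`O=C[C:7]1([CH:8]=O)[CH2:9][CH2:11]1>>O=[CH:8][CH2:11][CH2:9][C+:7]=C[O-]` is the first reaction, and its named atoms are four carbons of one small dialdehyde. The reactant `O=C[C:7]1([CH:8]=O)[CH2:9][CH2:11]1` is a three-membered ring of carbon atoms, one corner of which carries two formyl groups. C7 is that corner: a quaternary carbon bonded to both ring neighbours and to both formyl carbons, with no hydrogen of its own. C8 is the carbon of one of the two formyl groups, doubly bonded to oxygen and carrying one hydrogen; the other formyl carbon is unlabelled. C9 and C11 are the two methylene groups that complete the ring, each bonded to C7 and to the other methylene. `C1Cn2c1n[cH:1][cH:10]2>>C1CN2C1=[N+]=[C-:1][CH2:10]2` is the second reaction, and its named atoms are two carbons and one hydrogen of a bicyclic heterocycle. The reactant `C1Cn2c1n[cH:1][cH:10]2` is an imidazole ring, five atoms with two nitrogens, fused along a nitrogen-carbon edge to a four-membered ring that holds two methylene groups. C1 is the ring methine carbon next to the nitrogen that has two ring neighbours and no substituent. H1 is the hydrogen on C1. C10 is the neighbouring methine carbon, bonded to C1 on one side and to the bridgehead nitrogen on the other, and it carries an unnamed hydrogen of its own.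

In the dialdehyde two bonds break and one forms. C8-C7 breaks, and the labelled formyl group is detached from the quaternary corner. C7-C11 breaks, and with it the ring opens. C8-C11 forms, and the formyl carbon is then attached to the methylene group that was bonded to C7. The net change is a shift of a formyl group from one ring carbon to its neighbour, coupled to ring opening. The product `O=[CH:8][CH2:11][CH2:9][C+:7]=C[O-]` is an open chain: the aldehyde carbon C8, then C11, then C9, then C7. C9 is still bonded to C7 and to C11, and both methylene groups keep their hydrogens. C7 is drawn with a positive formal charge and with a double bond to the unlabelled carbon that was the other formyl carbon, and the oxygen on that carbon is drawn with a single bond and a negative formal charge. New at the end are the chain, the separated formal charges and an aldehyde group on a methylene carbon; gone are the ring and the quaternary centre.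

In the heterocycle one bond breaks and one forms. C1-H1 breaks and C10-H1 forms, the hydrogen passing from one methine carbon to the adjacent one. C1-C10 drops to a single bond. The product `C1CN2C1=[N+]=[C-:1][CH2:10]2` keeps both rings. C10 is now a methylene group, carrying the former H1 beside its original hydrogen, and is joined by single bonds to C1 and to the bridgehead nitrogen. C1 has no hydrogen at the end; it is drawn with a negative formal charge and a double bond to the neighbouring nitrogen, which bears a positive formal charge and a further double bond to the carbon shared by the two rings. The delocalised five-membered ring of the start is replaced by a cumulated pair of double bonds within the same five atoms.

Read side by side, the drawings share several features. Each reactant is a single neutral molecule, each product is a single molecule drawn with one positive and one negative formal charge, and in each a group migrates between two adjacent carbons. The drawings also part in many respects. The migrating group is a formyl carbon with its oxygen and hydrogen in the dialdehyde, and a single hydrogen atom in the heterocycle. The dialdehyde contains oxygen and its ring opens; the heterocycle contains nitrogen and both of its rings persist. Two bonds break in the formyl shift and one in the hydrogen shift. On the count of molecules and on the atoms at the ends of the redrawn bonds, one or more of the bonds that form or break in the second reaction end at a hydrogen atom, in the first reaction none does; both start from one molecule and end as one.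

All barriers here stand at ωB97M-V/def2-TZVP on geometries from B3LYP-D3(BJ)/def2-SVP in the gas phase; each barrier is counted from the minimum at the reactant end of the path. Zero-point and thermal terms come from a frequency calculation at B3LYP-D3(BJ)/def2-SVP, at 298.15 K. The first reaction's barrier in kcal/mol: electronic energy 78.7; with zero-point energy 76.6; enthalpy 76.6; free energy (harmonic, 1 atm) 76.1; free energy (low modes after Grimme, 1 M) 76.1. The barrier of the second reaction, kind by kind, in kcal/mol: 75.4 (electronic energy), 71.7 (with zero-point energy), 71.7 (enthalpy), 72.1 (free energy, harmonic, 1 atm), 71.8 (free energy, low modes after Grimme, 1 M). Moving the standard state from 1 atm to 1 M leaves both free-energy barriers as they are: in each reaction one species goes in and one saddle point comes out. What is left of the last step once the standard state is set aside, 0.0 in the first reaction and -0.3 kcal/mol in the second, is the low modes' treatment after Grimme.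

For the formyl shift that opens the three-membered ring, -2.1 kcal/mol is the first reaction's zero-point step; the 665 reactions from one molecule with no hydrogen among the atoms whose bonds form or break, whose changing bonds close a ring of three, have a median of -1.8, with the first tenth at -2.6 and the last at -1.0 kcal/mol: it lies between the two tenths. In the hydrogen shift from C1 to C10, the calculation finds that the second reaction's zero-point step, -3.7 kcal/mol, lies between the first and the last tenth of the 830 reactions from one molecule, where a hydrogen goes from carbon to carbon: median -3.7, first and last tenth -5.2 and -2.7 kcal/mol. With the carbon migration and the hydrogen migration side by side, adding zero-point energy moves the second reaction's barrier by -3.7 and the first reaction's by -2.1 kcal/mol: the second reaction's step is the lower by 1.6 kcal/mol. Each reactant as drawn has six bonds to hydrogen, two on formyl or methine carbons and four on methylene carbons, and the first reaction has six modes above 2,500 cm-1 in the reactant and six at the saddle point; the second has six and five; in both the first count equals the number of bonds to hydrogen atoms. Of the bonds to hydrogen, C1-H1 breaks in the second reaction, and the modes above 2,500 cm-1 move the first reaction's barrier by -0.3 and the second's by -4.6 kcal/mol: the second reaction's part is the lower by 4.3 kcal/mol; all other modes together move the first's by -1.8 and the second's by +0.9 kcal/mol. For a formyl shift placed beside a hydrogen shift, as in 79 of 100 pairs of this kind, the reaction with a hydrogen among the atoms whose bonds form or break has the lower zero-point step. The modes above 2,500 cm-1 are the stretches of the bonds to hydrogen; in the second reaction the one such bond that breaks has no stretch of that kind at the saddle point: it has become the motion over the barrier, which carries no zero-point energy: so the second reaction's barrier with zero-point energy falls. Between the ring-opening formyl shift and the hydrogen shift on the imidazole ring, counted as the first reaction's barrier less the second's, the gap is +3.3 kcal/mol in electronic energy and +4.3 kcal/mol in free energy (low modes after Grimme, 1 M): it has moved by no more than 1.0 kcal/mol.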